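`CC(=O)[C:6]#[N+:3][O-:5].C[C:1]#[CH:4]`

Look at the ring of atoms in which the bonds change: C6, N3 and O5 from one molecule, C1 and C4 from the other. At the saddle point these reacting atoms form a ring of five. Where do they come from? The three-atom unit belongs to `CC(=O)[C:6]#[N+:3][O-:5]`, in which C6 bears an acetyl group, N3 is drawn with a positive formal charge and O5 with a negative one. The two carbons belong to `C[C:1]#[CH:4]`, where C1 carries a methyl group and C4 a hydrogen.

What has to happen to reach `CC(=O)[c:6]1[n:3][o:5][cH:4][c:1]1C`? C6-C1 forms and O5-C4 forms. That places the methyl-bearing carbon next to the acetyl-bearing carbon in the product.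

You now have the step in front of you, so here are the open questions. How high is the barrier? And how does the number differ when other levels are applied as single points to the saddle point and the minima on both sides?

You need a convention for the energies, and I will say it once: the level is B3LYP-D3(BJ)/def2-SVP in the gas phase and the energies are given in electronic energy, unless something else is named; a barrier is counted from the separated molecules.

Start with the barriers, the geometry's own level and then the other two basis sets: the barrier in electronic energy above the separated molecules in the gas phase, always with the saddle point and the minima on both sides as optimised at B3LYP-D3(BJ)/def2-SVP, comes to 9.4 kcal/mol at B3LYP-D3(BJ)/def2-SVP, 7.3 kcal/mol at B3LYP-D3(BJ)/6-31G(d) and 11.9 kcal/mol at B3LYP-D3(BJ)/def2-TZVP.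

What about the energy of the whole step? The geometry's own level yields a reaction energy of -83.0 kcal/mol in electronic energy between the separate, relaxed molecules of the two sides at B3LYP-D3(BJ)/def2-SVP in the gas phase. Next you have a reaction energy of -86.9 kcal/mol in electronic energy between the separate, relaxed molecules of the two sides at B3LYP-D3(BJ)/6-31G(d)//B3LYP-D3(BJ)/def2-SVP in the gas phase. Then comes a reaction energy of -76.7 kcal/mol in electronic energy between the separate, relaxed molecules of the two sides at B3LYP-D3(BJ)/def2-TZVP//B3LYP-D3(BJ)/def2-SVP in the gas phase.

Now you can set each barrier against that of the geometry's own level. For the one single point, going from B3LYP-D3(BJ)/def2-SVP to B3LYP-D3(BJ)/6-31G(d)//B3LYP-D3(BJ)/def2-SVP, in electronic energy in the gas phase, lowers the barrier, counted from the separated molecules, by 2.1 kcal/mol. For the other, going from B3LYP-D3(BJ)/def2-SVP to B3LYP-D3(BJ)/def2-TZVP//B3LYP-D3(BJ)/def2-SVP, in electronic energy in the gas phase, raises the barrier, counted from the separated molecules, by 2.4 kcal/mol.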